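Take nothing on trust; begin with what is drawn. In `[CH:1]#[N+:8][S-:4]`, C1 carries one hydrogen and a triple bond to N8. N8 carries the positive charge, and S4, bonded to N8, carries the negative charge. In `C[C:9](C)=[N:5]CC#N`, C9 carries two methyl groups and a double bond to N5. N5 carries a methylene group, and that methylene carries a cyano group.

Now both sides at once: `[CH:1]#[N+:8][S-:4].C[C:9](C)=[N:5]CC#N>>C[C:9]1(C)[CH:1]=[N:8][S:4][N:5]1CC#N`. As drawn, from left to right, this step is a 1,3-dipolar cycloaddition of a nitrile sulfide to an imine. This way round is computed here as a rival to the other one; whether partners of these two kinds take it in an experiment is not said here.

Check the drawing atom by atom. C1 and C9 are joined on the right and unconnected on the left, and the same goes for S4 and N5. Two bonds form, C1-C9 and S4-N5. C9-N5 drops to a single bond. C1-N8 is drawn triple on the left and double on the right. The product holds a five-membered ring. Its ring atoms run C9, C1, N8, S4, N5. C9 keeps both methyl groups, N5 keeps its methylene group, and the right side carries no formal charge.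

That much the drawing guarantees. It says nothing on distances or heights along the way, and those have to be asked for one at a time. Some terms come in here. Energies are given in electronic energy at B3LYP-D3(BJ)/def2-SVP in the gas phase, unless something else is named, and a barrier is counted from the complex of the two partners. By bond order is meant the Wiberg bond order in the IAO basis, by charge the IAO charge.

Start with the two pairs of atoms that must meet. On the climb, how far apart do C1 and C9 stand, and how far apart do S4 and N5? 26% into the stretch of the path in which the bonds change, the electronic energy at B3LYP-D3(BJ)/def2-SVP in the gas phase stands at 18.9 kcal/mol above the complex of the two partners; C1-C9 is 2.23 Å long (bond order 0.23), S4-N5 is 2.65 Å long (0.17).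

A sceptic wants the saddle point pinned down, and by more than one measure. Where does the transition state lie? The transition state comes at 36% of the stretch of the path in which the bonds change.

And judged by bond order, what has become of C1-C9 and S4-N5 at that saddle point? The two forming bonds have made 35% of their change in bond order at the transition state, on average: by that measure (under 40% early, over 60% late) it is early; where it lies on the way, in per cent of the stretch, is another measure.

Then the price of getting there. How high is this saddle point? The computed answer is a barrier in electronic energy above the complex of the two partners at B3LYP-D3(BJ)/def2-SVP in the gas phase that comes to 20.2 kcal/mol. Beside it stands a barrier in electronic energy above the complex of the two partners at ωB97M-V/def2-TZVP//B3LYP-D3(BJ)/def2-SVP in the gas phase that comes to 25.0 kcal/mol.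

Beyond the saddle point, the same atoms deserve a second look. What lengths and bond orders do C1-C9 and S4-N5 show there? 76% into the stretch of the path in which the bonds change, the electronic energy at B3LYP-D3(BJ)/def2-SVP in the gas phase stands at 0.9 kcal/mol above the complex of the two partners; C1-C9 is 1.56 Å long (bond order 0.91), S4-N5 is 2.28 Å long (0.71).

Is that all? The point at 76% of that stretch is not the path's end: its energy stands 20.3 kcal/mol above the minimum at the product end of the path. The calculation gives a reaction energy in electronic energy between the minima at the two ends of the path at B3LYP-D3(BJ)/def2-SVP in the gas phase that comes to -19.4 kcal/mol. B3LYP-D3(BJ)/def2-SVP puts this step's reaction energy too high: on the same geometries ωB97M-V/def2-TZVP gives -28.8 kcal/mol.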